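The forecaster's first thought on seeing `C[CH:3](C)[CH2:2]N` and `N[NH:9]O` was that a four-centre exchange between two closed-shell molecules should be costly. The forecaster reasoned that a strong carbon-carbon single bond would have to be cleaved with poor orbital overlap.

What has to change can be read from the drawn structures. C3-C2 breaks and N9-H9 breaks. C3-H9 forms and C2-N9 forms. The products are `C[CH2:3]C` and `N[N:9](O)[CH2:2]N`, and the reacting atoms make a ring of four atoms at the transition state.

What might ease the climb? The forecaster argued that the amino group on C2 could stabilise positive charge growing on that carbon. It reasoned that the departing isopropyl carbon C3 would take on carbanion character and would pick up H9 as a proton. The forecaster thought that the hydroxyl and amino neighbours of N9 should make its hydrogen fairly acidic and its lone pair a reasonable nucleophile. The forecaster concluded that the barrier should stand toward the bottom of the range usual for such exchanges.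

Where would the transition state lie? The forecaster judged that the bonds traded should be of like worth, and it expected an overall energy change close to nothing or mildly in favour of the products. The forecaster inferred that the transition state should be central.

What of the geometry? The forecaster pictured C2 as only weakly bound to both C3 and N9, and it expected C2-N9 to be long. The forecaster thought that N9-H9 would be stretched beyond its normal length, with the hydrogen transfer partly done.

The RGD1 data set gives the saddle point and the energies: electronic energies at B3LYP-D3/TZVP in the gas phase, each side as the set optimised it, each molecule on its own. Ours, on the set's geometries, are the bond orders (Wiberg, IAO basis) and the IAO charges, at B3LYP-D3(BJ)/def2-SVP. The set assigned the saddle point to this reaction with a trained classifier, and it reports no path followed from it at a DFT level.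

How does the ring of four atoms look at the saddle point? On the side of C3, the optimised structure has a C3-C2 distance of 2.47 Å at the transition state and a C3-H9 distance of 1.32 Å. The contact between carbon and nitrogen comes out as a C2-N9 distance of 2.86 Å. On this distance, the forecast of 2.10 Å for C2-N9 came out 0.76 Å too short.

Where does the hydrogen sit? The calculation finds an N9-H9 distance of 1.45 Å. The forecast of 1.25 Å for N9-H9 came out 0.20 Å too short.

How high is the saddle point? In the calculation it stands at a barrier of 75.4 kcal/mol above the separate reactants. For this height, the blind forecast of 82.0 kcal/mol for the barrier came out 6.6 kcal/mol too high.

What do the two sides give against each other? The balance is a -7.5 kcal/mol reaction energy. The way back shows a reverse barrier above the separate products that comes to 83.0 kcal/mol.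

How much of each bond is there at the saddle point? The bond orders answer for the two forming bonds: the bond order of C2-N9 at the transition state, 0.13, is smaller than that of C3-H9, 0.53. For the two breaking bonds, the bond order of C3-C2 at the transition state, 0.25, is smaller than that of N9-H9, 0.37.

How far has each bond come? For the bonds to hydrogen: N9-H9 stands at 60% of its change in bond order at the transition state, and C3-H9 stands at 56% of its change in bond order. For the bonds at C2: C3-C2 stands at 75% of its change in bond order, and C2-N9 stands at 14% of its change in bond order. At the transition state, C3-C2 is further along than C2-N9. On average the four forming and breaking bonds stand at 51% of their change in bond order at the transition state.

That leaves the position of the transition state. The blind forecast that the transition state would be central holds: the transition state is central.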